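In `C/[CH:2]=[C:5](\N)[CH:8](C)/[C:9](C)=[N:4]\[H]`, the hydrogen H4 stands on the nitrogen N4, and N4 is doubly bonded to C9, which bears a methyl group. C9 is joined by a single bond to C8, a carbon that bears a methyl group and one hydrogen. C8 is joined to C5, which carries an amino group and is doubly bonded to C2. C2 bears a methyl group and one hydrogen.

The reaction as drawn is `C/[CH:2]=[C:5](\N)[CH:8](C)/[C:9](C)=[N:4]\[H]>>C[CH2:2]/[C:5](N)=[CH:8]\C.C[C:9]#[N:4]`. Which bonds have to change? C2-H4 forms, and N4-H4 and C8-C9 break. C8-C5 rises to a double bond, and C5-C2 drops to a single bond. C9 and N4 are doubly bonded on the left and triply bonded on the right, in a small molecule of their own.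

Where was the geometry found? The saddle point and the minima on both sides were optimised at B3LYP-D3(BJ)/def2-SVP in gas phase, and every other level here is a single point on those geometries. At the saddle point the reacting atoms C2, C5, C8, C9, N4 and H4 form a ring of six atoms.

How high is the barrier at the level of the geometry? Barriers are counted from the minimum at the reactant end of the path; unless something else is named they are given in electronic energy, in the gas phase, at B3LYP-D3(BJ)/def2-SVP. For this step the calculation gives a 36.3 kcal/mol barrier in electronic energy above the minimum at the reactant end of the path at B3LYP-D3(BJ)/def2-SVP in the gas phase. For the overall change it has a reaction energy of 5.9 kcal/mol in electronic energy between the minima at the two ends of the path at B3LYP-D3(BJ)/def2-SVP in the gas phase.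

What does B3LYP/def2-SVP make of these structures? On those geometries the step comes to a 36.3 kcal/mol barrier in electronic energy above the minimum at the reactant end of the path at B3LYP/def2-SVP//B3LYP-D3(BJ)/def2-SVP in the gas phase. The overall change comes out as a reaction energy of 4.3 kcal/mol in electronic energy between the minima at the two ends of the path at B3LYP/def2-SVP//B3LYP-D3(BJ)/def2-SVP in the gas phase. Set against B3LYP-D3(BJ)/def2-SVP, B3LYP/def2-SVP//B3LYP-D3(BJ)/def2-SVP moves the barrier, counted from the minimum at the reactant end of the path, by 0.0 kcal/mol, which counts as about the same, both in electronic energy in the gas phase.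

And M06-2X/def2-TZVP, on the same structures? On the same geometries the step stands at a 41.5 kcal/mol barrier in electronic energy above the minimum at the reactant end of the path at M06-2X/def2-TZVP//B3LYP-D3(BJ)/def2-SVP in the gas phase. For the overall change the calculation has a reaction energy of 4.6 kcal/mol in electronic energy between the minima at the two ends of the path at M06-2X/def2-TZVP//B3LYP-D3(BJ)/def2-SVP in the gas phase. Set against B3LYP-D3(BJ)/def2-SVP, M06-2X/def2-TZVP//B3LYP-D3(BJ)/def2-SVP raises the barrier, counted from the minimum at the reactant end of the path, by 5.3 kcal/mol, both in electronic energy in the gas phase.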